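What can be said about the barrier of this rearrangement before anything is computed for the molecule itself? Start with the drawings. The reactant `N#CC1CCC1` is a cyclobutane ring carrying a cyano group, written with labels as `C1C[CH:7]([C:3]#[N:5])C1`. The ring carbon C7 holds the cyano carbon C3, and C3 is triply bonded to the nitrogen N5. In the product `C1C[CH:7]([N+:5]#[C-:3])C1` the same two-atom unit has turned round: N5 now sits on C7, carries the formal positive charge, and C3 at the outer end carries the negative one. Two bonds change. C3-C7 breaks. N5-C7 forms. The four-membered ring is drawn the same on both sides. The reacting atoms C3, N5 and C7 form a ring of three atoms at the transition state.

A chemist with no computer at hand can lean on relatives of this reaction. What makes them relatives, and how many were counted?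

The members of the class share this much: N5-C7 forms, and C3-C7 breaks, from one reactant molecule, in the data set of Grambow, Pattanaik and Green, computed anew at B3LYP-D3(BJ)/def2-SVP. Nothing else is shared by rule. The numbers of the class are counted over 49 of the reactions of this class from the data set of Grambow, Pattanaik and Green that we have computed anew, drawn by lot, each with a path of our own that joins its two ends.

Geometry comes before energy. How long are the two changing bonds at the saddle points of these relatives? For the forming bond the count gives a median N5-C7 length of 1.85 Å at the transition states of the class, with a 10th-percentile N5-C7 length of 1.74 Å. For the breaking bond there is a median C3-C7 length of 1.80 Å, with a 90th-percentile C3-C7 length of 2.01 Å.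

What does that say for the cyclobutyl case? On the forming bond, the class card's estimate of 1.85 Å for N5-C7 at the transition state, made without this reaction, came out 0.02 Å too short. On the breaking bond, the class card's estimate of 1.80 Å for C3-C7 at the transition state, made without this reaction, came out exactly right. The optimised saddle point of this reaction itself has 1.87 Å for N5-C7 and 1.80 Å for C3-C7 at the transition state. As to its place along the path, the transition state is central.

Now the energies, and a word on conventions is needed: what follows is electronic energy at ωB97M-V/def2-TZVP on geometries from B3LYP-D3(BJ)/def2-SVP in the gas phase wherever nothing else is named, with each barrier counted from the minimum at the reactant end of the path.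

How high do the relatives have to climb? The anchor is a median barrier of the class of 58.4 kcal/mol in electronic energy above the minimum at the reactant end of the path. That number is a median of the count, and it is a borrowed figure, something other than a calculation of the molecule at hand.

How does it serve for this molecule? Here the class card's estimate of 58.4 kcal/mol for the barrier in electronic energy above the minimum at the reactant end of the path at ωB97M-V/def2-TZVP//B3LYP-D3(BJ)/def2-SVP in the gas phase, made without this reaction, came out exactly right. How far can such a borrowed number be trusted over the whole count? The check on the relatives yields a mean absolute error of 6.3 kcal/mol for the card's own estimate of the barrier in electronic energy (the median of the other members), each member left out in turn. Counted another way, for 45% of the members the left-out estimate lies within two kcal/mol of the calculated barrier.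

Finally the molecule's own numbers. For the turn of the cyano group on the cyclobutane ring the calculation finds a barrier of 58.4 kcal/mol in electronic energy above the minimum at the reactant end of the path at ωB97M-V/def2-TZVP//B3LYP-D3(BJ)/def2-SVP in the gas phase. Where does the isocyanide end of the path lie against the nitrile end? The two minima are separated by a reaction energy of 19.1 kcal/mol in electronic energy between the minima at the two ends of the path at ωB97M-V/def2-TZVP//B3LYP-D3(BJ)/def2-SVP in the gas phase.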